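`[N-:2]=[N+:9]=[O:5].C=CC[CH:4]=[CH2:7]>>C=CC[C@@H:4]1[O:5][N:9]=[N:2][CH2:7]1`

`[N-:2]=[N+:9]=[O:5].C1CC1[CH:4]=[CH2:7]>>C1CC1[C@@H:4]1[O:5][N:9]=[N:2][CH2:7]1`

The pair shown is made of two reactions of a single class: from left to right as drawn, a 1,3-dipolar cycloaddition of nitrous oxide to an alkene each time.

The single change between the two structures is the group on C4: an allyl group in the allyl member, a cyclopropyl group in the cyclopropyl member. The left-hand side of each reaction holds two separate molecules: nitrous oxide, with the atoms N2, N9 and O5 in a chain and formal charges on N2 and N9, and the alkene, with its double bond C4-C7. The right-hand side holds one molecule, with a five-membered ring of C4, O5, N9, N2 and C7 and no formal charges. Two bonds are new there, O5-C4 and N2-C7. O5-N9 drops to a single bond, and C4-C7 drops to a single bond. No bond is gone entirely. The changed group stands directly on C4, an atom whose bonds change, on both sides: on the alkene carbon at the left, on the ring carbon bonded to O5 and C7 at the right.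

The four numbers rest on the structures optimised in the gas phase; one definition serves both members: right-hand side less left-hand side, taken between the separate, relaxed molecules of the two sides; lower means further towards the negative; at 1.0 kcal/mol or less apart, two reaction energies are too close to call; the level B3LYP-D3(BJ)/def2-SVP and electronic energy are common to the four reaction energies. Taken in the gas phase, the reaction energy is -10.4 kcal/mol in the allyl member's case and -8.5 kcal/mol in the cyclopropyl member's; the difference comes to 1.9 kcal/mol, and the lower value belongs to the allyl member. The allyl member's reaction energy in a conductor-like polarizable continuum model of acetonitrile amounts to -13.1 kcal/mol, the cyclopropyl member's to -10.5 kcal/mol: the allyl member is lower in reaction energy by 2.6 kcal/mol. Run the cyclopropyl member's reaction forwards and the allyl member's backwards, on paper: the energy of that exchange is the cyclopropyl member's reaction energy less the allyl member's. The step from the gas phase to the conductor-like model of acetonitrile changes the reaction energy of the allyl member by -2.7 kcal/mol and that of the cyclopropyl member by -2.0 kcal/mol; the difference was +1.9 kcal/mol and becomes +2.6 kcal/mol: a change of 0.7 kcal/mol. In this class, where 104 pairs of 119 reactions are counted, signs aside, the median is 1.8 kcal/mol for a reaction energy's shift and 0.6 kcal/mol for a difference's change, and 1.3 kcal/mol bounds the change in eight pairs out of ten; for the 76 pairs that can be ranked in the gas phase, the ranking in the conductor-like model of acetonitrile is the same in 65, reversed in 1 and too close to call in 10; this pair was itself counted. For one more pair from the class, take the difference in the conductor-like model of acetonitrile to be its value in the gas phase: within 1.3 kcal/mol of that value eight times out of ten; the ranking is kept in 65 of 76 ranked pairs; for a single reaction energy the median shift is 1.8 kcal/mol, two times the difference's 0.6 kcal/mol or more; agreement between the two settings is counted; the accuracy of the continuum model is a separate matter. The rule, applied to this pair, misses by 0.7 kcal/mol, within the 1.3 kcal/mol allowed; in the gas phase as in the conductor-like model of acetonitrile, the lower reaction energy belongs to the allyl member.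

How often such an estimate holds was counted on some computed cases of the class; for further cases it may hold less often.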